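`O=C(C(F)(F)F)[C:4](C(=O)C(F)(F)F)=[S+:2][O-:9].N#C[C:7]#[C:6]C#N`

Two bonds have to be made, C4-C7 and O9-C6, and the drawn reaction shows none broken outright: `O=C(C(F)(F)F)[C:4](C(=O)C(F)(F)F)=[S+:2][O-:9].N#C[C:7]#[C:6]C#N>>N#C[C:7]1=[C:6](C#N)[O:9][S:2][C:4]1(C(=O)C(F)(F)F)C(=O)C(F)(F)F`.

I read the left side atom by atom. C4 carries two carbonyl groups, each capped by a trifluoromethyl group. C4 is drawn double to S2, which has a positive charge and holds O9 with its negative charge. In the partner, C7 and C6 share a triple bond, and each of them carries a cyano group.

Now I connect the ends. C7 bonds to C4. C6 bonds to O9. C4-S2 drops to a single bond. C7-C6 ends as a double bond. The product ring runs through C7, C6, O9, S2 and C4, so it has five atoms.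

As drawn, from left to right, this step is a 1,3-dipolar cycloaddition of a sulfine (a thiocarbonyl oxide) to an alkyne.

At the saddle point the reacting atoms form a ring of five atoms. The saddle point and the minima on both sides were optimised at B3LYP-D3(BJ)/def2-SVP, and every other level here is a single point on those structures.

Three questions stay open. How high is the barrier? How much energy lies between the two sides? How far does each number differ from level to level?

Unless the sentence names something else, read every energy as electronic energy at B3LYP-D3(BJ)/def2-SVP in the gas phase and every barrier as measured from the separated molecules.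

I start with the level of the geometry, which gives a 15.9 kcal/mol barrier in electronic energy above the separated molecules at B3LYP-D3(BJ)/def2-SVP in the gas phase. For the whole step I write down a reaction energy that comes to -56.3 kcal/mol in electronic energy between the separate, relaxed molecules of the two sides at B3LYP-D3(BJ)/def2-SVP in the gas phase.

Next I remove the dispersion term and take B3LYP/def2-SVP. This single point yields a 26.2 kcal/mol barrier in electronic energy above the separated molecules at B3LYP/def2-SVP//B3LYP-D3(BJ)/def2-SVP in the gas phase. Beside it I note a reaction energy that comes to -46.6 kcal/mol in electronic energy between the separate, relaxed molecules of the two sides at B3LYP/def2-SVP//B3LYP-D3(BJ)/def2-SVP in the gas phase. At B3LYP-D3(BJ)/def2-SVP, in electronic energy, the D3(BJ) dispersion term lowers the barrier, counted from the separated molecules, by 10.3 kcal/mol.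

I move on to M06-2X/6-31G(d). Here the saddle point stands at an 18.0 kcal/mol barrier in electronic energy above the separated molecules at M06-2X/6-31G(d)//B3LYP-D3(BJ)/def2-SVP in the gas phase. The two sides are separated by a reaction energy that comes to -62.6 kcal/mol in electronic energy between the separate, relaxed molecules of the two sides at M06-2X/6-31G(d)//B3LYP-D3(BJ)/def2-SVP in the gas phase. With B3LYP-D3(BJ)/def2-SVP as the reference, M06-2X/6-31G(d)//B3LYP-D3(BJ)/def2-SVP gives a barrier, counted from the separated molecules, that is 2.1 kcal/mol higher, in electronic energy in the gas phase.

Two levels remain, and I take ωB97X-D/6-311+G(d,p) now. The calculation gives a 23.9 kcal/mol barrier in electronic energy above the separated molecules at ωB97X-D/6-311+G(d,p)//B3LYP-D3(BJ)/def2-SVP in the gas phase. For the step as a whole I have a reaction energy that comes to -55.4 kcal/mol in electronic energy between the separate, relaxed molecules of the two sides at ωB97X-D/6-311+G(d,p)//B3LYP-D3(BJ)/def2-SVP in the gas phase. With B3LYP-D3(BJ)/def2-SVP as the reference, ωB97X-D/6-311+G(d,p)//B3LYP-D3(BJ)/def2-SVP gives a barrier, counted from the separated molecules, that is 8.0 kcal/mol higher, in electronic energy in the gas phase.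

The remaining level is ωB97M-V/def2-TZVP. On the same structures I find a 25.3 kcal/mol barrier in electronic energy above the separated molecules at ωB97M-V/def2-TZVP//B3LYP-D3(BJ)/def2-SVP in the gas phase. The step carries a reaction energy that comes to -50.7 kcal/mol in electronic energy between the separate, relaxed molecules of the two sides at ωB97M-V/def2-TZVP//B3LYP-D3(BJ)/def2-SVP in the gas phase. With B3LYP-D3(BJ)/def2-SVP as the reference, ωB97M-V/def2-TZVP//B3LYP-D3(BJ)/def2-SVP gives a barrier, counted from the separated molecules, that is 9.4 kcal/mol higher, in electronic energy in the gas phase.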